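`COC(=O)O[C:9]1=[C:7](OC)[CH2:5][S:8](=O)(=O)[CH2:1]1`

We put one position on the board and hold everything else still: the group on C9. Seven groups go there, methoxycarbonyloxy, methoxymethyl, propyl, ethyl, ethoxy, methoxy and methoxycarbonyl, and each gives its member its name. We draw the methoxycarbonyloxy member as our working example, `COC(=O)O[C:9]1=[C:7](OC)[CH2:5][S:8](=O)(=O)[CH2:1]1>>COC(=O)O[C:9]([C:7](OC)=[CH2:5])=[CH2:1].O=[S:8]=O`.

Every reactant is a ring of five atoms, one of them a sulfur bearing two oxygens. Going round it we pass S8, C1, C9, C7, C5 and return to S8. The ring double bond joins C7 and C9, and C7 carries a methoxy group in all seven members. The same changes happen everywhere. C5-S8 and C1-S8 break, and S8 leaves with its two oxygens. C5-C7 rises to a double bond, C9-C1 rises to a double bond, and C7-C9 drops to a single bond. An open chain remains, and for the methoxycarbonyl member that chain is `C=C(OC)C(=C)C(=O)OC`.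

Where does the variation sit? C9 is bonded to C1 and to C7, and C5 is reached through C7. As drawn, the seven fall into two sets by the atom bonded to C9. Methoxymethyl, propyl, ethyl and methoxycarbonyl attach through carbon, while methoxycarbonyloxy, ethoxy and methoxy attach through oxygen. Cutting across those sets, two groups hold a carbon-oxygen double bond, as we see in `COC(=O)[C:9]1=[C:7](OC)[CH2:5][S:8](=O)(=O)[CH2:1]1` and `COC(=O)O[C:9]1=[C:7](OC)[CH2:5][S:8](=O)(=O)[CH2:1]1`. The methoxy member, `CO[C:9]1=[C:7](OC)[CH2:5][S:8](=O)(=O)[CH2:1]1`, has a methoxy group on both C7 and C9, and its drawn ring reads identically from either side, with C1 and C5 in equivalent places.

So two questions go up on the board. How high is the climb for each member, and which other quantity changes along with it?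

We fix our terms for the energies. Unless something else is named, an energy here is an electronic energy at ωB97M-V/def2-TZVP on geometries from B3LYP-D3(BJ)/def2-SVP in the gas phase, and a barrier is counted from the reactant at its lowest located minimum. We start with a pair from the two sets: in the calculation, the barrier in electronic energy above the reactant at its lowest located minimum at ωB97M-V/def2-TZVP//B3LYP-D3(BJ)/def2-SVP in the gas phase for the methoxycarbonyloxy member, 33.2 kcal/mol, is higher than that for the methoxymethyl member, 31.8 kcal/mol. Two neighbours on the board come next: the barrier in electronic energy above the reactant at its lowest located minimum at ωB97M-V/def2-TZVP//B3LYP-D3(BJ)/def2-SVP in the gas phase for the propyl member, 30.8 kcal/mol, and that for the ethyl member, 31.0 kcal/mol, are about the same. The two groups with a plain ether oxygen on C9 make the third pair: the barrier in electronic energy above the reactant at its lowest located minimum at ωB97M-V/def2-TZVP//B3LYP-D3(BJ)/def2-SVP in the gas phase for the ethoxy member, 32.6 kcal/mol, and that for the methoxy member, 32.2 kcal/mol, are about the same. Our last member comes out with a 33.6 kcal/mol barrier in electronic energy above the reactant at its lowest located minimum at ωB97M-V/def2-TZVP//B3LYP-D3(BJ)/def2-SVP in the gas phase for the methoxycarbonyl member. The series as a whole spans a range of 2.8 kcal/mol between the lowest and the highest value of the barrier in electronic energy above the reactant at its lowest located minimum at ωB97M-V/def2-TZVP//B3LYP-D3(BJ)/def2-SVP in the gas phase in the series.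

Now a length, one bond at a time. We begin with the bond at the far side of the ring from the varied group: in rising order of the length of C5-S8 at the transition state: the ethoxy member, 2.07 Å, and the methoxycarbonyloxy member, 2.07 Å, and the methoxymethyl member, 2.08 Å, and the ethyl member, 2.09 Å, and the methoxy member, 2.09 Å, and the propyl member, 2.09 Å, about the same; the methoxycarbonyl member, 2.14 Å. Then we turn to C1-S8, next to the varied group, where the optimised structures have a C1-S8 distance of 2.35 Å at the transition state of the methoxycarbonyloxy member and a C1-S8 distance of 2.41 Å at the transition state of the methoxymethyl member. Next on the board stand a C1-S8 distance of 2.37 Å at the transition state of the propyl member and a C1-S8 distance of 2.37 Å at the transition state of the ethyl member. Then come a C1-S8 distance of 2.38 Å at the transition state of the ethoxy member and a C1-S8 distance of 2.42 Å at the transition state of the methoxycarbonyl member. For the ring that reads identically from either side, C5-S8 at the transition state of the methoxy member, 2.09 Å, is shorter than C1-S8, 2.31 Å.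

Does the C1-S8 distance at the transition state go along with the barrier here?

Among the seven members, in three of the six pairs that differ in both, the lower barrier in electronic energy above the reactant at its lowest located minimum at ωB97M-V/def2-TZVP//B3LYP-D3(BJ)/def2-SVP in the gas phase goes with the shorter C1-S8 distance at the transition state, in the other three with the longer: the two do not go one way together; in five further pairs the barrier differs though that distance does not.

Next comes the reaction energy. Among the groups bound through oxygen, the calculation puts a reaction energy of 13.9 kcal/mol in electronic energy between the separate, relaxed molecules of the two sides at ωB97M-V/def2-TZVP//B3LYP-D3(BJ)/def2-SVP in the gas phase for the methoxycarbonyloxy member. Beside it stand a reaction energy of 9.2 kcal/mol in electronic energy between the separate, relaxed molecules of the two sides at ωB97M-V/def2-TZVP//B3LYP-D3(BJ)/def2-SVP in the gas phase for the ethoxy member and a reaction energy of 8.8 kcal/mol in electronic energy between the separate, relaxed molecules of the two sides at ωB97M-V/def2-TZVP//B3LYP-D3(BJ)/def2-SVP in the gas phase for the methoxy member. Among the groups bound through carbon we read a reaction energy of 15.3 kcal/mol in electronic energy between the separate, relaxed molecules of the two sides at ωB97M-V/def2-TZVP//B3LYP-D3(BJ)/def2-SVP in the gas phase for the methoxymethyl member. Two more entries are a reaction energy of 15.0 kcal/mol in electronic energy between the separate, relaxed molecules of the two sides at ωB97M-V/def2-TZVP//B3LYP-D3(BJ)/def2-SVP in the gas phase for the propyl member and a reaction energy of 14.9 kcal/mol in electronic energy between the separate, relaxed molecules of the two sides at ωB97M-V/def2-TZVP//B3LYP-D3(BJ)/def2-SVP in the gas phase for the ethyl member. That leaves a reaction energy of 16.4 kcal/mol in electronic energy between the separate, relaxed molecules of the two sides at ωB97M-V/def2-TZVP//B3LYP-D3(BJ)/def2-SVP in the gas phase for the methoxycarbonyl member.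

Does the reaction energy go along with the barrier here?

Among the seven members, in six of the ten pairs that differ in both, the lower barrier in electronic energy above the reactant at its lowest located minimum at ωB97M-V/def2-TZVP//B3LYP-D3(BJ)/def2-SVP in the gas phase goes with the higher reaction energy between the separate, relaxed molecules of the two sides, in the other four with the lower: the two do not go one way together; in one further pair the barrier differs though the reaction energy does not.

One quantity remains, the bond order, and bond orders are Wiberg bond orders in the IAO basis, at B3LYP-D3(BJ)/def2-SVP. How far have the two breaking bonds come at the saddle point? We take the ethoxy member: the two breaking bonds have made 47% of their change in bond order on average at the transition state of the ethoxy member, and C1-S8 is further along than C5-S8 at the transition state of the ethoxy member. We do the same for the methoxymethyl member: the two breaking bonds have made 48% of their change in bond order on average at the transition state of the methoxymethyl member, and C1-S8 is further along than C5-S8 at the transition state of the methoxymethyl member. Among the groups with a carbon-oxygen double bond, the two breaking bonds have made 44% of their change in bond order on average at the transition state of the methoxycarbonyloxy member, and the two breaking bonds have made 52% of their change in bond order on average at the transition state of the methoxycarbonyl member. Over the whole series, the transition state is central in all seven members.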